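Look at this step with me, and keep your eye on the labels: `CCOc1cc(C)[c:8]([N:5]=[N+:6]=[N-:2])[n:7]c1>>CCOc1cc(C)[c:8]2[n:7](c1)[n:2][n:6][n:5]2`. The forecaster reasoned straight away that the ring nitrogen N7 would use its in-plane lone pair to attack N2, the end of the azide chain. The step drawn here, read from left to right, is an azide-tetrazole ring closure.

Now read the drawing for yourself. On the left, C8 carries the chain N5, N6, N2, and N7 stands beside C8 in the six-membered ring. A methyl group sits on the ring carbon next to C8, and an ethoxy group sits on the carbon two bonds from N7. On the right, N7 is bonded to N2. A new five-membered ring appears in the product, fused to the six-membered one. Count the changes: one bond forms, N7-N2, and nothing breaks as drawn.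

What should such a step cost? The forecaster reasoned that with no bond to break the barrier would come mainly from bending the azide and turning it toward N7. It thought the ethoxy and methyl groups would act as donors to the ring. That extra density should make N7 a stronger nucleophile. The barrier should then sit below that of the bare parent ring, and the forecaster committed to a figure on those grounds.

And how close should the two nitrogens stand at the top of the climb? The forecaster pictured a distance shortened from the open reactant toward the final bond. The azide should still be only partly bent at that point. It judged that the transition state would lie in the middle of that bond coordinate, and it called the structure central.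

Now turn to the calculation. It locates a saddle point with a single imaginary frequency of 272i cm-1. For what comes next, the level is ωB97M-V/def2-TZVP//B3LYP-D3(BJ)/def2-SVP in the gas phase, the energies are given in enthalpy and a barrier is counted from the reactant at its lowest located minimum, unless something else is named.

How high is the climb, and does the surrounding medium move it? Take the medium to begin with. Going from the gas phase to the SMD (solvation model based on density) continuum model of toluene at B3LYP-D3(BJ)/def2-SVP, in electronic energy, lowers the barrier, counted from the reactant at its lowest located minimum, by 1.2 kcal/mol. Going from the gas phase to the SMD (solvation model based on density) continuum model of acetonitrile at B3LYP-D3(BJ)/def2-SVP, in electronic energy, lowers the barrier, counted from the reactant at its lowest located minimum, by 2.1 kcal/mol. Now the climb itself. Keeping the structures of the saddle point and of the minima on both sides as B3LYP-D3(BJ)/def2-SVP gave them, the barrier in enthalpy above the reactant at its lowest located minimum in the gas phase is 20.0 kcal/mol at B3LYP-D3(BJ)/def2-SVP, 20.0 kcal/mol at B3LYP-D3(BJ)/def2-TZVP, 20.7 kcal/mol at M06-2X/6-31G(d), 21.3 kcal/mol at ωB97X-D/def2-SVP and 19.7 kcal/mol at ωB97M-V/def2-TZVP. The blind forecast of 19.0 kcal/mol for the barrier in enthalpy above the reactant at its lowest located minimum at ωB97M-V/def2-TZVP//B3LYP-D3(BJ)/def2-SVP in the gas phase came out 0.7 kcal/mol too low, which counts as a hit.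

And where does the step end up? It comes with a -6.3 kcal/mol reaction energy between the reactant and the product, each at its lowest located minimum, in enthalpy at ωB97M-V/def2-TZVP//B3LYP-D3(BJ)/def2-SVP in the gas phase.

Next, the geometry at the top. The optimised saddle point has N7-N2 at 1.99 Å at the transition state. The forecast of 1.95 Å for N7-N2 came out 0.04 Å too short, which counts as a hit. What does the finished bond look like? The closed ring has N7-N2 at 1.35 Å at the product end of the path.

Now you can ask about the electrons. Bond orders are Wiberg bond orders in the IAO basis and charges are IAO charges, at B3LYP-D3(BJ)/def2-SVP. Compare the two ends of the new bond. On the ring side you find -0.30 e on N7 at the reactant end of the path, then -0.17 e on N7 at the transition state. On the chain side you find -0.15 e on N2 at the reactant end of the path, then -0.09 e on N2 at the transition state.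

What do the bonds look like at the saddle point? The structure carries an N7-N2 bond order of 0.45, along with a C8-N5 bond order of 1.15 and an N6-N2 bond order of 2.07. N7-N2 stands at 36% of its change in bond order. Along the path the bonds change in one stage. So which kind of transition state do you have in front of you? The blind forecast that the transition state would be central does not hold: this is an early transition state.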